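I start with what sits on the reacting atoms. `FC(F)[C:2]#[N+:9][S-:4]` is a nitrile sulfide, a chain of C2, N9 and S4. A difluoromethyl group stands on C2, and S4 at the other end carries no group at all. `CC[CH:6]=[C:3](C)C` is an alkene. Its double bond joins C6, which holds an ethyl group and one hydrogen, to C3, which holds two methyl groups. The two ends of the chain have to bond to the two alkene carbons, and that can be done in two ways.

The methyl-bearing carbon at sulfur path runs `FC(F)[C:2]#[N+:9][S-:4].CC[CH:6]=[C:3](C)C>>CC[C@@H:6]1[C:2](C(F)F)=[N:9][S:4][C:3]1(C)C`. Here C2-C6 forms and S4-C3 forms. The methyl-bearing carbon at carbon path runs `FC(F)[C:2]#[N+:9][S-:4].CC[CH:6]=[C:3](C)C>>CC[C@@H:6]1[S:4][N:9]=[C:2](C(F)F)[C:3]1(C)C`. There C2-C3 forms and S4-C6 forms. The products are `CC[C@@H]1C(C(F)F)=NSC1(C)C` and `CC[C@@H]1SN=C(C(F)F)C1(C)C`, each a five-membered ring with sulfur bonded to nitrogen. On both paths the alkene double bond drops to a single bond, and the carbon-nitrogen triple bond drops to a double bond.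

The forecaster reasoned that the difluoromethyl group would pull electron density from C2 and make that end the electrophilic one. It reasoned that the two methyl groups on C3 would push density toward C6 and put the largest lobe of the occupied orbital there. The forecaster expected that the best orbital match would pair C2 with C6 and leave S4 to bond with C3. The forecaster argued that a short new carbon-carbon bond at C3 would meet real repulsion from the two methyl groups, while the long sulfur-carbon bond would tolerate that carbon far more easily. The forecaster expected that the methyl-bearing carbon at sulfur path would have the lower barrier.

Energies are given in electronic energy at ωB97M-V/def2-TZVP//B3LYP-D3(BJ)/def2-SVP in the gas phase, unless something else is named, and a barrier is counted from the separated molecules. The blind forecast that the methyl-bearing carbon at sulfur path would have the lower barrier does not hold: the barrier in electronic energy above the separated molecules at ωB97M-V/def2-TZVP//B3LYP-D3(BJ)/def2-SVP in the gas phase on the methyl-bearing carbon at sulfur path, 7.0 kcal/mol, and that on the methyl-bearing carbon at carbon path, 7.9 kcal/mol, are about the same.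

Next, what the two transition states look like. By bond order is meant the Wiberg bond order in the IAO basis, by charge the IAO charge, at B3LYP-D3(BJ)/def2-SVP. The optimised structure on the first route has lengths of 2.21 Å for C2-C6 and 3.05 Å for S4-C3 at the transition state of the methyl-bearing carbon at sulfur path. The second route comes with lengths of 2.28 Å for C2-C3 and 2.91 Å for S4-C6 at the transition state of the methyl-bearing carbon at carbon path. The transition state is early in both paths.

Now the two barriers side by side. The barrier in electronic energy above the separated molecules at ωB97M-V/def2-TZVP//B3LYP-D3(BJ)/def2-SVP in the gas phase of the methyl-bearing carbon at carbon path and that of the methyl-bearing carbon at sulfur path lie 0.9 kcal/mol apart, which counts as about the same. The methyl-bearing carbon at sulfur path and the methyl-bearing carbon at carbon path lie too close to name a winner.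

What do the reacting atoms carry at these two saddle points? At the carbon end of the chain, the charge on C2 at the transition state of the methyl-bearing carbon at sulfur path, 0.05 e, and that at the transition state of the methyl-bearing carbon at carbon path, 0.04 e, are about the same. At the sulfur end, the charge on S4 at the transition state of the methyl-bearing carbon at carbon path, 0.02 e, is more positive than that at the transition state of the methyl-bearing carbon at sulfur path, -0.02 e. The alkene carbons come next. The calculation places a charge of -0.16 e on C6 at the transition state of the methyl-bearing carbon at sulfur path and a charge of 0.07 e on C3. Across the fork stand a charge of -0.11 e on C6 at the transition state of the methyl-bearing carbon at carbon path and a charge of 0.01 e on C3.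

For the two ring products, the reaction energy in electronic energy between the separate, relaxed molecules of the two sides at ωB97M-V/def2-TZVP//B3LYP-D3(BJ)/def2-SVP in the gas phase on the methyl-bearing carbon at sulfur path, -60.7 kcal/mol, and that on the methyl-bearing carbon at carbon path, -60.9 kcal/mol, are about the same. A final look at the same two saddle points: the barrier in electronic energy above the separated molecules at B3LYP-D3(BJ)/def2-SVP in the gas phase on the methyl-bearing carbon at sulfur path, 0.6 kcal/mol, and that on the methyl-bearing carbon at carbon path, 1.5 kcal/mol, are about the same.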